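`Fc1ccc(/[CH:9]=[CH:4]\[CH2:5][N:2]=[N+:7]=[N-:6])cc1`

N6-C9 is the bond you have to make and N2-C5 is the bond you have to break, and both pairs of atoms stand in this reaction: `Fc1ccc(/[CH:9]=[CH:4]\[CH2:5][N:2]=[N+:7]=[N-:6])cc1>>Fc1ccc([C@H:9]([N:6]=[N+:7]=[N-:2])[CH:4]=[CH2:5])cc1`. As drawn, from left to right, this step is a [3,3]-sigmatropic shift of an allylic azide (Winstein rearrangement). What is the molecule on the left? It is an open chain of three carbons, C9, C4 and C5, with a double bond between C9 and C4, drawn cis, and an azide group on C5, bonded through N2. What is the molecule on the right? It is an isomer with an azide group on C9, bonded through N6, and a terminal vinyl group made of C4 and C5. Now take the azide nitrogens one at a time. On the left, N6 is the terminal nitrogen, bearing the formal negative charge, and it has no bond to carbon. On the right, N6 carries the new bond to C9, and N2, which has lost C5, is the terminal nitrogen with the formal negative charge. What happens in the carbon chain? C5-C4 rises to a double bond and C4-C9 drops to a single bond, which leaves C5 as a methylene end. What sits at the reacting atoms? C9 bears the para-fluorophenyl ring, and in the product it is a stereocentre, drawn as one enantiomer. For both reaction energies the reactant side's energy is taken off the product side's: a difference between the reactant and the product, each at its lowest located minimum; the class is one in which one molecule becomes another; a single level serves throughout, B3LYP-D3(BJ)/def2-SVP in the gas phase, for geometries and harmonic frequencies too. This step's reaction energy: 3.0 kcal/mol in electronic energy, 2.1 kcal/mol with zero-point energy; the correction is -0.9 kcal/mol. Every vibration keeps some energy even at absolute zero, its zero-point energy; no molecule is gained or lost here, so the correction reflects stiffer or softer vibrations, not more or fewer of them. Over 14,077 computed steps of every class in which one molecule becomes another (up to 26 non-hydrogen atoms), the median of the corrections is 0.0 kcal/mol and four in five fall between -0.9 kcal/mol and +1.8 kcal/mol; for a step whose class is not counted, that gives: the electronic reaction energy as it stands, margin 1.8 kcal/mol. Within the class, over 108 counted steps, the correction has its median at -0.5 kcal/mol; -0.9 kcal/mol to -0.3 kcal/mol holds four of five; the step told here stands at the lower end of that range. With the class known, take 0.5 kcal/mol off a further step's electronic reaction energy to get the one with zero-point energy, with a margin of 0.4 kcal/mol, as far as that range reaches from the median; the two margins come from how far the corrections scatter; the error of the level itself is in neither. Here the rule by the count of molecules leaves 3.0 kcal/mol as it stands, and the calculation gives 2.1 kcal/mol: a gap of 0.9 kcal/mol, inside that rule's margin of 1.8 kcal/mol. The class's rule on this step: 3.0 kcal/mol less 0.5 kcal/mol gives 2.5 kcal/mol, 0.4 kcal/mol from the computed 2.1 kcal/mol, inside the class's margin of 0.4 kcal/mol; here the class's rule comes nearer.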